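`c1csc([C:5]#[N+:6][O-:3])c1.CC[C:9]#[C:1]C`

Start with the ring of five reacting atoms in which the bonds change: C5, N6 and O3 of one molecule, C9 and C1 of the other. Here is the step as drawn: `c1csc([C:5]#[N+:6][O-:3])c1.CC[C:9]#[C:1]C>>CC[c:9]1[o:3][n:6][c:5](-c2cccs2)[c:1]1C`. Look at what each atom carries. The chain runs C5, N6, O3, and C5 bears the thiophene ring. C9 bears the ethyl group and C1 the methyl group. What has to happen? C5-C1 forms, O3-C9 forms, and the five atoms stand as a closed ring in the product, with the thiophene ring still on C5.

The step drawn here, read from left to right, is a 1,3-dipolar cycloaddition of a nitrile oxide to an alkyne.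

Now imagine a colleague asks you how high the barrier of this step is. What do you answer? Does one saddle point have one number? Which kind of energy do you mean, and which level? Stay with this same saddle point throughout, and take those questions in turn.

What follows is electronic energy at ωB97M-V/def2-TZVP on geometries from B3LYP-D3(BJ)/def2-SVP in the gas phase, with each barrier counted from the separated molecules, wherever nothing else is named. For the bare electronic energy, the calculation finds a barrier that comes to 15.6 kcal/mol in electronic energy above the separated molecules at ωB97M-V/def2-TZVP//B3LYP-D3(BJ)/def2-SVP in the gas phase.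

What does zero-point energy do to that? With it included, you have a barrier that comes to 16.3 kcal/mol in electronic energy with zero-point energy above the separated molecules at ωB97M-V/def2-TZVP//B3LYP-D3(BJ)/def2-SVP in the gas phase. As a shift, going from electronic energy to electronic energy with zero-point energy at B3LYP-D3(BJ)/def2-SVP in the gas phase moves the barrier, counted from the separated molecules, by 0.7 kcal/mol: the two values count as about the same.

The enthalpy of activation is the heat content of the saddle point measured against that of the separated molecules at constant pressure. For this step you read a barrier that comes to 15.9 kcal/mol in enthalpy above the separated molecules at ωB97M-V/def2-TZVP//B3LYP-D3(BJ)/def2-SVP in the gas phase. Going from electronic energy to enthalpy at B3LYP-D3(BJ)/def2-SVP in the gas phase moves the barrier, counted from the separated molecules, by 0.3 kcal/mol: the two values count as about the same.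

And free energy? Here you meet a barrier that comes to 29.9 kcal/mol in free energy (harmonic, 1 atm) above the separated molecules at ωB97M-V/def2-TZVP//B3LYP-D3(BJ)/def2-SVP in the gas phase. Going from electronic energy to free energy (harmonic, 1 atm) at B3LYP-D3(BJ)/def2-SVP in the gas phase raises the barrier, counted from the separated molecules, by 14.3 kcal/mol.

What about the treatment of low modes? Handled that way, the step shows a barrier that comes to 30.2 kcal/mol in free energy (low modes after Grimme, 1 atm) above the separated molecules at ωB97M-V/def2-TZVP//B3LYP-D3(BJ)/def2-SVP in the gas phase.

Then comes the standard state. With harmonic modes, the new standard state brings a barrier that comes to 28.0 kcal/mol in free energy (harmonic, 1 M) above the separated molecules at ωB97M-V/def2-TZVP//B3LYP-D3(BJ)/def2-SVP in the gas phase. Apply both changes and you arrive at a barrier that comes to 28.3 kcal/mol in free energy (low modes after Grimme, 1 M) above the separated molecules at ωB97M-V/def2-TZVP//B3LYP-D3(BJ)/def2-SVP in the gas phase. Going from electronic energy to free energy (low modes after Grimme, 1 M) at B3LYP-D3(BJ)/def2-SVP in the gas phase raises the barrier, counted from the separated molecules, by 12.7 kcal/mol.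

Now return to electronic energy, keep the geometries, and change the level. On the geometries optimised at B3LYP-D3(BJ)/def2-SVP, the saddle point's and those of the minima on both sides, the barrier in electronic energy above the separated molecules in the gas phase comes to 11.8 kcal/mol at B3LYP-D3(BJ)/def2-SVP, 15.4 kcal/mol at M06-2X/6-31G(d), 14.4 kcal/mol at PBE0-D3(BJ)/def2-TZVP, 16.6 kcal/mol at ωB97X-D/6-311+G(d,p) and 15.6 kcal/mol at ωB97M-V/def2-TZVP. Take the levels one at a time, each against the level of the geometries. In electronic energy in the gas phase, the change from B3LYP-D3(BJ)/def2-SVP to M06-2X/6-31G(d)//B3LYP-D3(BJ)/def2-SVP raises the barrier, counted from the separated molecules, by 3.6 kcal/mol. Next, in electronic energy in the gas phase, the change from B3LYP-D3(BJ)/def2-SVP to PBE0-D3(BJ)/def2-TZVP//B3LYP-D3(BJ)/def2-SVP raises the barrier, counted from the separated molecules, by 2.6 kcal/mol. Then, in electronic energy in the gas phase, the change from B3LYP-D3(BJ)/def2-SVP to ωB97X-D/6-311+G(d,p)//B3LYP-D3(BJ)/def2-SVP raises the barrier, counted from the separated molecules, by 4.8 kcal/mol.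

Where does the step lead, once you are over the saddle point? The path ends with a -78.4 kcal/mol reaction energy in electronic energy between the minima at the two ends of the path at ωB97M-V/def2-TZVP//B3LYP-D3(BJ)/def2-SVP in the gas phase. The geometry level returns a -72.1 kcal/mol reaction energy in electronic energy between the minima at the two ends of the path at B3LYP-D3(BJ)/def2-SVP in the gas phase.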